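What bonds change in the step `[CH2:3]=[N+:7]=[N-:1].C=CCN1C(=O)[CH:4]=[CH:5]C1=O>>C=CCN1C(=O)[C@@H:4]2[CH2:3][N:7]=[N:1][C@@H:5]2C1=O`, and what can be said of its barrier? As drawn, from left to right, this step is a 1,3-dipolar cycloaddition of a diazo compound to an alkene.

C3-C4 and N1-C5 have to be made, and these are the two bonds that form. Nothing has to be broken outright, as drawn: C3-N7 drops to a single bond, and C4-C5 drops to a single bond in the same step. N7-N1 is drawn as a double bond on both sides of the arrow.

One reactant is diazomethane, a chain of three heavy atoms. C3 bears two hydrogens and is double-bonded to N7; N7 carries the formal positive charge, and the terminal N1 carries the formal negative charge. The other reactant is a maleimide, a five-membered ring of one nitrogen and four carbons, with C4 and C5 as its two alkene carbons. Each of C4 and C5 bears one hydrogen and is joined to a carbonyl carbon. The ring nitrogen bears an allyl group, whose carbon-carbon double bond reappears unchanged in the product.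

The formal charges of N7 and N1 are gone from the product, which holds a new five-membered ring of C3, N7, N1, C5 and C4, fused to the imide ring along C4-C5. C4 and C5 are now stereocentres, each still bearing one hydrogen.

The geometries come from B3LYP-D3(BJ)/def2-SVP; the barriers, electronic energies in the gas phase, count from the separated molecules. From B3LYP-D3(BJ)/def2-SVP to ωB97M-V/def2-TZVP this step's barrier goes from 4.1 kcal/mol to 7.7 kcal/mol: by +3.6 kcal/mol. Among the 633 steps of its class computed alike the median move is +4.0 kcal/mol; between +3.2 kcal/mol and +5.8 kcal/mol lie eight of ten: this step lies inside that span. What to allow for on a next step of this class computed alike: 1.8 kcal/mol around the barrier at B3LYP-D3(BJ)/def2-SVP with the class's median added, as in eight of ten or more of these steps. On this step itself 4.1 kcal/mol with the median added gives 8.1 kcal/mol, 0.4 kcal/mol from the 7.7 kcal/mol at ωB97M-V/def2-TZVP: within that allowance.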